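Note to self, read the groups off first in `CO[C:6](=[O:5])[CH-:1][N+:9]#[C:2]C1CCC1>>CO[c:6]1[o:5][c:2](C2CCC2)[n:9][cH:1]1`: a cyclobutyl ring sits on C2, and a methyl ester sits on C1 through its carbonyl carbon C6, which bears the methoxy group and the double bond to O5. The step drawn here, read from left to right, is a ring closure of a C-acyl nitrile ylide to an oxazole. In the reactant, C1 carries one hydrogen and the formal negative charge, and it is bonded to N9, which carries the formal positive charge and a triple bond to C2. One bond forms, C2-O5, between the triple-bonded carbon and the carbonyl oxygen. It closes a five-membered ring of O5, C2, N9, C1 and C6. C2-N9 drops to a double bond, C1-C6 rises to a double bond, and C6-O5 drops to a single bond. The product is neutral, with no formal charge on C1 or N9. C2 now bears O5 as well as N9 and the cyclobutyl ring, and O5 links C2 to C6. Gas phase, electronic energies, barriers from the reactant at its lowest located minimum; the geometries come from B3LYP-D3(BJ)/def2-SVP. 9.5 kcal/mol at M06-2X/def2-TZVP, 6.6 kcal/mol at ωB97M-V/def2-TZVP: this step's barrier moves by -2.9 kcal/mol between the two. The median move among 53 steps of its class computed alike is -1.9 kcal/mol; between -3.2 kcal/mol and -1.3 kcal/mol fall eight of ten moves: this step lies inside that span. Take the barrier at M06-2X/def2-TZVP of a next step computed alike and add the median of its class; the barrier at ωB97M-V/def2-TZVP should lie within 1.3 kcal/mol of that: in the class itself that held for eight of ten or more of the steps. Taken as it is, this step's barrier at M06-2X/def2-TZVP misses the one at ωB97M-V/def2-TZVP by 2.9 kcal/mol; the median puts the sum at 7.6 kcal/mol, a distance of 1.0 kcal/mol: within the allowance. None of the 53 steps counted is this step.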